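Notes on this one, from the drawing. The step as drawn: `CO/[CH:5]=[CH:4]/[CH2:6][SiH3:8]>>CO[C@H:5]([CH:4]=[CH2:6])[SiH3:8]`. As drawn, from left to right, this step is a 1,3-silyl shift of an allylsilane.

Groups around the reacting atoms come first. In the reactant `CO/[CH:5]=[CH:4]/[CH2:6][SiH3:8]`, C5 carries a methoxy group through its oxygen, one hydrogen, and a double bond to C4. C4 carries one hydrogen and links C5 to C6. C6 is a methylene carbon with two hydrogens, and it holds the silyl group, whose silicon is Si8 and has three hydrogens of its own. The double bond is drawn trans: the methoxy oxygen on C5 and the carbon C6 on C4 stand on opposite sides of it. Read along the chain C5, C4, C6, the oxygen is on one end and the silicon on the other. Neither side of the reaction has a ring or a formal charge, and the same atoms appear on both sides, so this is one molecule rearranging.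

Four bonds change between labelled atoms. Si8-C5 forms, a new bond from silicon to the carbon with the methoxy group. Si8-C6 breaks. C6-C4 rises to a double bond, and C4-C5 drops to a single bond. The methoxy group stays on C5 and every hydrogen stays on its own atom.

New in the product `[CH2:6]=[CH:4][C@H:5]([SiH3:8])OC`: C5 now bears the silyl group beside the methoxy group, its hydrogen and C4, which makes it a stereocentre, drawn with one defined configuration, and C6 is now the methylene end of a terminal vinyl group.

Counted from the reactant at its lowest located minimum: electronic energies, gas phase, geometries from B3LYP-D3(BJ)/def2-SVP throughout. At B3LYP/def2-SVP this step's barrier is 59.0 kcal/mol, at B3LYP-D3(BJ)/def2-SVP 57.5 kcal/mol: a move by -1.5 kcal/mol. Among the 138 steps of its class computed alike the median move is -1.6 kcal/mol; between -2.6 kcal/mol and -0.4 kcal/mol lie eight of ten: this step lies inside that span. A next step of this class computed alike: its barrier at B3LYP/def2-SVP plus the class's median, give or take 1.2 kcal/mol, is what to expect at B3LYP-D3(BJ)/def2-SVP: it held in eight of ten or more of these steps. For this step the sum is 57.4 kcal/mol and the barrier at B3LYP-D3(BJ)/def2-SVP 57.5 kcal/mol: 0.1 kcal/mol apart, within the allowance; taken as it is, the barrier at B3LYP/def2-SVP misses that at B3LYP-D3(BJ)/def2-SVP by 1.5 kcal/mol; this step is itself among the 138 steps counted.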